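In the reactant `C[O:4][C@:1]1(CC2CCC2)[N:5]=[N:8]1`, C1 is a ring carbon with four single bonds and no hydrogen. Two of those bonds run to N5 and N8, and a double bond joins these two nitrogens, which closes a three-membered ring. The third bond runs to O4, the oxygen of a methoxy group, and O4 carries a methyl group on its other side. The fourth bond runs to a methylene carbon, the one carbon neighbour of C1, and that methylene links C1 to a cyclobutane ring, a four-membered carbocycle. N5 and N8 bear no substituent beyond their ring bonds, and no atom in the drawing has a formal charge. The step as drawn is `C[O:4][C@:1]1(CC2CCC2)[N:5]=[N:8]1>>C[O:4][C:1]CC1CCC1.[N:5]#[N:8]`. As drawn, from left to right, this step is a loss of dinitrogen from a diazirine to a carbene. One molecule on the left gives two on the right. Two bonds break: C1-N5 and C1-N8, the two ring bonds at the carbon. The three-membered ring opens with them, and the N5-N8 unit leaves C1 as the separate molecule `[N:5]#[N:8]`, in which N5-N8 rises to a triple bond. The other product, `C[O:4][C:1]CC1CCC1`, is new at C1: that carbon now bears two substituents, O4 and the methylene carbon. The O4-C1 bond is drawn single on both sides of the arrow. No bond of the methyl group, the methylene carbon or the cyclobutane ring stands among those that change, and these groups are drawn alike on both sides. The geometries come from B3LYP-D3(BJ)/def2-SVP; the barriers, electronic energies in the gas phase, count from the reactant at its lowest located minimum. This step's barrier is 27.9 kcal/mol at B3LYP-D3(BJ)/def2-SVP and 29.5 kcal/mol at ωB97M-V/def2-TZVP: it moves by +1.6 kcal/mol. Its class, 53 steps computed alike, has a median of +1.5 kcal/mol for that change, with eight of ten from -0.2 kcal/mol to +2.6 kcal/mol: this step lies inside that span. In eight of ten or more of these steps the class's median, added to the barrier at B3LYP-D3(BJ)/def2-SVP, gave the barrier at ωB97M-V/def2-TZVP to within 1.7 kcal/mol: on a next step of the class computed alike allow for that much. For this step the sum is 29.4 kcal/mol and the barrier at ωB97M-V/def2-TZVP 29.5 kcal/mol: 0.1 kcal/mol apart, within the allowance; with nothing added the two barriers lie 1.6 kcal/mol apart; this step is one of the 53 steps counted.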